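I start where the forecaster started. It could see the two drawn structures, the list of changing bonds, and what was asked. It could see no energy, no length, no charge.

Here is the reactant: `CCNC[C:8]1(O)[O:4][NH:1]1`. A ring of three atoms, C8, O4 and N1. C8 also carries a hydroxyl group and the methylene arm that leads on to the ethylamino group. Here is the product: `[H]/[O+]=[C:8](/CNCC)[NH:1][O-:4]`. The ring is gone. C8-O4 breaks. O4 stays on N1 and is drawn with a negative formal charge. The hydroxyl oxygen is drawn with a positive formal charge and a double bond to C8. That is all the drawings tell me.

Now the forecaster's line of thought. The forecaster reasoned that the electrons of the breaking bond would go over to O4. It reasoned that the positive charge growing on C8 would be taken up by the hydroxyl oxygen, with the lone pair on N1 expected to share in it. The forecaster argued that opening the small ring should ease the stretching of the carbon-oxygen bond. It expected the lone pairs next to C8 to push as well. Against that, the forecaster held that separated charge with nothing around to steady it should cost energy. It judged an oxygen on nitrogen to be a poor place for a negative charge. Weighing the two sides, it expected a barrier in the middle range. The forecaster thought the step would run uphill. From that it inferred that the transition state should lie toward the product side, with the carbon-oxygen bond expected to be already long there.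

Next, the geometry from the calculation. I ask how long the breaking bond is. The calculation gives C8-O4 measuring 1.39 Å at the reactant end of the path and C8-O4 measuring 2.02 Å at the transition state. The saddle point carries a single imaginary frequency of 525i cm-1, and the path runs in one stage.

How much bond is left there? One convention before I go on: charges are IAO charges and bond orders are Wiberg bond orders in the IAO basis, at B3LYP-D3(BJ)/def2-SVP. The calculation gives a bond order of 0.33 for C8-O4 at the transition state and a bond order of 1.30 for C8-N1. By this count, C8-O4 has made 96% of its change in bond order.

Where does the charge sit? On the oxygen the calculation finds -0.35 e on O4 at the reactant end of the path and -0.59 e on O4 at the transition state. On the carbon it finds 0.49 e on C8 at the reactant end of the path and 0.46 e on C8 at the transition state.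

Now I need energies, and their convention: barriers are counted from the minimum at the reactant end of the path; unless something else is named they are given in electronic energy, in the gas phase, at ωB97M-V/def2-TZVP//B3LYP-D3(BJ)/def2-SVP. The calculation gives a barrier of 36.3 kcal/mol in electronic energy above the minimum at the reactant end of the path at ωB97M-V/def2-TZVP//B3LYP-D3(BJ)/def2-SVP in the gas phase. Across the step it gives a reaction energy of 3.3 kcal/mol in electronic energy between the minima at the two ends of the path at ωB97M-V/def2-TZVP//B3LYP-D3(BJ)/def2-SVP in the gas phase. I check the other functionals too: on this one geometry the barrier in electronic energy above the minimum at the reactant end of the path in the gas phase comes to 34.8 kcal/mol at B3LYP-D3(BJ)/def2-SVP, 38.8 kcal/mol at M06-2X/def2-TZVP and 36.3 kcal/mol at ωB97M-V/def2-TZVP.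

I go through the guesses one at a time. On the breaking bond: the blind forecast of 1.95 Å for C8-O4 at the transition state came out 0.07 Å too short, which counts as a hit. On the place of the saddle point along the path: the blind forecast that the transition state would be late holds: this is a late transition state. On the height: the blind forecast of 24.0 kcal/mol for the barrier in electronic energy above the minimum at the reactant end of the path at ωB97M-V/def2-TZVP//B3LYP-D3(BJ)/def2-SVP in the gas phase came out 12.3 kcal/mol too low.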